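Look first at what the drawing of `C[C:5](=[O:9])[N:8](C)[Si:2](C)(C)C(F)(F)F>>C/[C:5]([O:9][Si:2](C)(C)C(F)(F)F)=[N:8]\C` puts on the reacting atoms. Si2 bears two methyl groups and a trifluoromethyl group, and it is bonded to N8. N8 carries a methyl group of its own and is bonded to C5. C5 bears a methyl group and a double bond to O9. On the right of the arrow, Si2 is bonded to O9, and N8 keeps its methyl group.

As drawn, from left to right, this step is a 1,3-shift of a silyl group from nitrogen to oxygen.

Which bonds have to change? Si2-O9 forms and Si2-N8 breaks, while N8-C5 rises to a double bond and C5-O9 drops to a single bond. The drawing cannot say what any of this costs.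

The forecaster pictured a cyclic transition state with Si2 bound to both N8 and O9. It expected this arrangement to break part of the amide conjugation. The forecaster reasoned that the electron-poor silicon would reduce the barrier somewhat. For the end of the step, the forecaster reasoned that silicon would bind oxygen more strongly than nitrogen. It expected the carbon-nitrogen double bond and the silicon-oxygen bond to outweigh the carbonyl and the silicon-nitrogen bond. The forecaster thought that lost amide conjugation would cost something. The forecaster concluded that the reaction would run downhill.

What has to be fixed before any number can be trusted to mean one thing? What follows is electronic energy at ωB97M-V/def2-TZVP on geometries from B3LYP-D3(BJ)/def2-SVP in the gas phase wherever nothing else is named, with each barrier counted from the reactant at its lowest located minimum.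

How high is the saddle point, then? The calculation finds a 13.6 kcal/mol barrier in electronic energy above the reactant at its lowest located minimum at ωB97M-V/def2-TZVP//B3LYP-D3(BJ)/def2-SVP in the gas phase. On that count, the blind forecast of 22.0 kcal/mol for the barrier in electronic energy above the reactant at its lowest located minimum at ωB97M-V/def2-TZVP//B3LYP-D3(BJ)/def2-SVP in the gas phase was 8.4 kcal/mol too high.

From where else can the count start? Starting elsewhere yields an 11.3 kcal/mol barrier in electronic energy above the minimum at the reactant end of the path at ωB97M-V/def2-TZVP//B3LYP-D3(BJ)/def2-SVP in the gas phase.

What does a change of level do to the number, with the structures left alone? With the saddle point and the minima on both sides kept as optimised at B3LYP-D3(BJ)/def2-SVP, the barrier in electronic energy above the reactant at its lowest located minimum in the gas phase comes to 15.8 kcal/mol at B3LYP-D3(BJ)/def2-SVP, 14.6 kcal/mol at M06-2X/def2-TZVP, 14.3 kcal/mol at PBE0-D3(BJ)/def2-SVP, 16.6 kcal/mol at ωB97X-D/6-311+G(d,p) and 13.6 kcal/mol at ωB97M-V/def2-TZVP.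

How far does each level sit from the one that made the geometries? In one comparison, in electronic energy in the gas phase, the change from B3LYP-D3(BJ)/def2-SVP to M06-2X/def2-TZVP//B3LYP-D3(BJ)/def2-SVP lowers the barrier, counted from the reactant at its lowest located minimum, by 1.2 kcal/mol. In a second, in electronic energy in the gas phase, the change from B3LYP-D3(BJ)/def2-SVP to PBE0-D3(BJ)/def2-SVP//B3LYP-D3(BJ)/def2-SVP lowers the barrier, counted from the reactant at its lowest located minimum, by 1.5 kcal/mol. In a third, in electronic energy in the gas phase, the change from B3LYP-D3(BJ)/def2-SVP to ωB97X-D/6-311+G(d,p)//B3LYP-D3(BJ)/def2-SVP moves the barrier, counted from the reactant at its lowest located minimum, by 0.8 kcal/mol, which counts as about the same.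

Where does the step lead? The two ends of the path show a reaction energy in electronic energy between the minima at the two ends of the path at ωB97M-V/def2-TZVP//B3LYP-D3(BJ)/def2-SVP in the gas phase that comes to 2.2 kcal/mol. The geometry's own level brings a reaction energy in electronic energy between the minima at the two ends of the path at B3LYP-D3(BJ)/def2-SVP in the gas phase that comes to 3.7 kcal/mol. The separate molecules show a reaction energy in electronic energy between the separate, relaxed molecules of the two sides at ωB97M-V/def2-TZVP//B3LYP-D3(BJ)/def2-SVP in the gas phase that comes to 3.7 kcal/mol. The blind forecast of -4.0 kcal/mol for the reaction energy in electronic energy between the separate, relaxed molecules of the two sides at ωB97M-V/def2-TZVP//B3LYP-D3(BJ)/def2-SVP in the gas phase was 7.7 kcal/mol too low.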